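I look at the drawing: `N#Cc1cccc([N:9]=[N+:2]=[N-:6])c1.C[C:7](CC#N)=[CH2:8]>>C[C@@:7]1(CC#N)[N:6]=[N:2][N:9](c2cccc(C#N)c2)[CH2:8]1`. N9 carries the aryl ring, and that ring has a cyano group meta to the azide. N2 is the middle nitrogen and N6 is the terminal one. C7 carries a methyl group and a cyanomethyl group. C8 is a bare methylene end.

As drawn, from left to right, this step is a 1,3-dipolar cycloaddition of an azide to an alkene.

I commit to the bookkeeping. N9-C8 forms and N6-C7 forms. C8-C7 drops to a single bond, and N9-N2 drops to a single bond. The product ring holds five atoms: C7, N6, N2, N9 and C8.

How high should the climb be? The forecaster reasoned that the alkene was not activated. It reasoned that the cyano group beside the alkene would withdraw only weakly. The forecaster thought the cyano group on the aryl ring should help slightly. The forecaster expected the cost to lie in bending the azide and pyramidalizing the alkene carbons. It expected a barrier typical of an unactivated alkene with an aryl azide.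

And what should the step release? The forecaster reasoned that two new sigma bonds would replace a carbon-carbon pi bond and a weak nitrogen-nitrogen pi component. It expected a downhill step. It thought the lost azide delocalization and the new quaternary centre at C7 would temper that release.

Now I need real energies. I pin down the ground: the setting, unless another is named: electronic energy, ωB97M-V/def2-TZVP//B3LYP-D3(BJ)/def2-SVP, the gas phase, with a barrier measured from the separated molecules. The calculation gives a barrier of 19.3 kcal/mol at ωB97M-V/def2-TZVP//B3LYP-D3(BJ)/def2-SVP in the gas phase, in electronic energy, above the separated molecules. The blind forecast of 24.0 kcal/mol for the barrier in electronic energy above the separated molecules at ωB97M-V/def2-TZVP//B3LYP-D3(BJ)/def2-SVP in the gas phase came out 4.7 kcal/mol too high.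

I keep the structures and change only the level. Level after level on the same structures (the saddle point and the minima on both sides, from B3LYP-D3(BJ)/def2-SVP), the barrier in electronic energy above the separated molecules in the gas phase reads 13.0 kcal/mol at B3LYP-D3(BJ)/def2-SVP, 20.6 kcal/mol at B3LYP/6-31G(d), 18.2 kcal/mol at M06-2X/6-311+G(d,p), 18.5 kcal/mol at ωB97X-D/6-311+G(d,p) and 19.3 kcal/mol at ωB97M-V/def2-TZVP.

I measure each shift from the level that made the geometries. In electronic energy in the gas phase, the change from B3LYP-D3(BJ)/def2-SVP to B3LYP/6-31G(d)//B3LYP-D3(BJ)/def2-SVP raises the barrier, counted from the separated molecules, by 7.6 kcal/mol. Next, in electronic energy in the gas phase, the change from B3LYP-D3(BJ)/def2-SVP to M06-2X/6-311+G(d,p)//B3LYP-D3(BJ)/def2-SVP raises the barrier, counted from the separated molecules, by 5.2 kcal/mol. Then, in electronic energy in the gas phase, the change from B3LYP-D3(BJ)/def2-SVP to ωB97X-D/6-311+G(d,p)//B3LYP-D3(BJ)/def2-SVP raises the barrier, counted from the separated molecules, by 5.5 kcal/mol.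

Where does the step lead? I note a -21.6 kcal/mol reaction energy at B3LYP-D3(BJ)/def2-SVP in the gas phase, in electronic energy, between the minima at the two ends of the path. I also note a -26.4 kcal/mol reaction energy at ωB97M-V/def2-TZVP//B3LYP-D3(BJ)/def2-SVP in the gas phase, in electronic energy, between the minima at the two ends of the path. I then take a -32.4 kcal/mol reaction energy at ωB97M-V/def2-TZVP//B3LYP-D3(BJ)/def2-SVP in the gas phase, in electronic energy, between the separate, relaxed molecules of the two sides. The blind forecast of -17.0 kcal/mol for the reaction energy in electronic energy between the separate, relaxed molecules of the two sides at ωB97M-V/def2-TZVP//B3LYP-D3(BJ)/def2-SVP in the gas phase came out 15.4 kcal/mol too high.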